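Which groups sit on the reacting atoms of `COCC[C@:4]1([Cl:1])[N:9]=[N:3]1>>COCC[C:4][Cl:1].[N:9]#[N:3]`? C4 carries a chlorine atom, Cl1, and a chain that starts with a methylene group next to C4 and runs through a second methylene group to a methoxy group. N9 and N3 carry no substituent.

The step drawn here, read from left to right, is a loss of dinitrogen from a diazirine to a carbene.

What is the molecule on the left? It is a single neutral molecule with a three-membered ring of one carbon and two nitrogen atoms, and a double bond joins the two nitrogens.

Which bonds are gone on the right? Two bonds break, C4-N9 and C4-N3, and the ring is open.

Which bonds are new? No bond joins two atoms that were apart on the left. N9-N3 rises to a triple bond.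

What stands on the right? Two separate molecules stand there. One is dinitrogen, made of N9 and N3. The other is the carbene, in which C4 has two bonds in place of the four it had on the left.

Geometries, harmonic frequencies and energies are all computed at B3LYP-D3(BJ)/def2-SVP in the gas phase; throughout this class one molecule becomes two; each reaction energy is the difference between the separate, relaxed molecules of the two sides: what the product side has, less what the reactant side has.

For this step the calculation gives a reaction energy of 14.0 kcal/mol in electronic energy and of 9.7 kcal/mol with zero-point energy: its correction is -4.3 kcal/mol.

Splitting one molecule into two turns some vibrations into free motion; each vibration holds zero-point energy even at absolute zero, and the product side carries less of that energy.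

Class aside, over 8,144 computed steps in which one molecule becomes two, none larger than 24 non-hydrogen atoms, the corrections centre on a median of -3.8 kcal/mol, with four in five between -5.0 kcal/mol and -2.4 kcal/mol; for a step whose class is not counted, that gives: electronic reaction energy less 3.8 kcal/mol, margin 1.4 kcal/mol.

Narrowed to this class (107 counted steps) the median correction is -4.1 kcal/mol and four in five fall between -4.4 kcal/mol and -3.2 kcal/mol; this step lies inside that range.

To estimate the reaction energy with zero-point energy of a further step of this class, take 4.1 kcal/mol off its electronic reaction energy and allow 0.9 kcal/mol (how far that range reaches from its median); such a margin covers the correction alone and says nothing of how accurate either reaction energy is.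

On this step the coarser rule gives 10.2 kcal/mol against 9.7 kcal/mol computed: 0.5 kcal/mol apart, inside the coarser rule's margin of 1.4 kcal/mol.

Worked with the class's median, 14.0 kcal/mol less 4.1 kcal/mol comes to 9.9 kcal/mol, 0.2 kcal/mol from the computed 9.7 kcal/mol, inside the class's margin of 0.9 kcal/mol; here the class's rule comes nearer.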